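`COC(=O)C[C@:4]12O[C@H:3]([CH:2]=[CH:1]1)[C:7](C(F)(F)F)=[C:9]2C(F)(F)F>>COC(=O)C[c:4]1o[cH:3][cH:2][cH:1]1.FC(F)(F)[C:7]#[C:9]C(F)(F)F`

`FC(F)(F)[C:7]1=[C:9](C(F)(F)F)[C@@:4]2(c3ccoc3)O[C@@H:3]1[CH:2]=[CH:1]2>>FC(F)(F)[C:7]#[C:9]C(F)(F)F.c1cc(-[c:4]2o[cH:3][cH:2][cH:1]2)co1`

One class holds both reactions shown: taken from left to right as drawn, either one is a retro-Diels-Alder loss of an alkyne from a 7-oxanorbornadiene to a furan.

The single change between the two structures is the group on C4: a (methoxycarbonyl)methyl group in the (methoxycarbonyl)methyl member, a 3-furyl group in the 3-furyl member. The left-hand side of each reaction holds one molecule, a bicycle in which an oxygen atom bridges C3 and C4. In that bicycle a double bond joins C1 and C2, and a second double bond joins C7 and C9, each of which carries a trifluoromethyl group. The right-hand side holds two molecules: a furan, whose ring consists of C1, C2, C3, C4 and the oxygen, and an alkyne built from C7 and C9 with their trifluoromethyl groups. In both members C4-C9 breaks and C3-C7 breaks. C4-C1 rises to a double bond, C2-C3 rises to a double bond, and C7-C9 becomes a triple bond, while C1-C2 drops to a single bond. The changed group sits directly on C4, an atom whose bonds change, on both sides. On the left-hand side C4 is a bridgehead with single bonds to the group, the oxygen, C1 and C9; on the right-hand side it is the furan carbon next to the oxygen, bonded to the group, the oxygen and C1. The (methoxycarbonyl)methyl member attaches through its methylene carbon, with the ester group one atom further off. The 3-furyl member attaches through a ring carbon, with its own ring oxygen further off.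

Only the level changes; the reaction energies stay electronic and in the gas phase; for both members the reaction energy is taken between the separate, relaxed molecules of the two sides, right-hand side less left-hand side; lower means more negative or less positive, and a lower member is named only where the two differ by more than 1.0 kcal/mol; the same structures, those optimised at B3LYP-D3(BJ)/def2-SVP, are used at both levels.

At B3LYP-D3(BJ)/def2-SVP the (methoxycarbonyl)methyl member shows a reaction energy of 25.8 kcal/mol, the 3-furyl member one of 20.2 kcal/mol; the difference comes to 5.6 kcal/mol, and the lower value belongs to the 3-furyl member.

For the reaction energy at ωB97M-V/def2-TZVP the calculation returns 27.6 kcal/mol for the (methoxycarbonyl)methyl member and 23.8 kcal/mol for the 3-furyl member; the two differ by 3.8 kcal/mol, with the 3-furyl member the lower.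

The 3-furyl member's reaction energy less the (methoxycarbonyl)methyl member's equals the energy of an exchange on paper, in which the 3-furyl member's reaction runs forwards and the (methoxycarbonyl)methyl member's backwards.

The shifts from B3LYP-D3(BJ)/def2-SVP to ωB97M-V/def2-TZVP are +1.8 kcal/mol (the (methoxycarbonyl)methyl member) and +3.6 kcal/mol (the 3-furyl member); that takes the difference from -5.6 kcal/mol to -3.8 kcal/mol: a change of 1.8 kcal/mol.

For this class the count runs over 202 pairs, which draw on 157 reactions: the median shift of a reaction energy is 1.8 kcal/mol in size, the median change of a difference 0.4 kcal/mol; eight in ten differences change by 1.2 kcal/mol or less; of 108 pairs with a lower member at B3LYP-D3(BJ)/def2-SVP, that member is still the lower at ωB97M-V/def2-TZVP in 98, the other one in none, and the call is too close in 10; the pairs counted for the class include this pair.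

If a further pair from the class is to be judged, take the difference at ωB97M-V/def2-TZVP to be its value at B3LYP-D3(BJ)/def2-SVP: within 1.2 kcal/mol of that value eight times out of ten; in 98 of the 108 ranked pairs the lower member stays the same; for a single reaction energy the median shift is 1.8 kcal/mol: at least twice a difference's 0.4 kcal/mol; the accuracy of either level is not what these counts test.

The rule, applied to this pair, misses by 1.8 kcal/mol, outside the 1.2 kcal/mol allowed; the ranking is the same both times: the 3-furyl member lies lower at B3LYP-D3(BJ)/def2-SVP and at ωB97M-V/def2-TZVP.

How often such an estimate holds was counted on some computed cases of the class; for further cases it may hold less often.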